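`NCCC[n:4]1c2ccccc2n[c:7]1[NH:6][C:1](=[O:2])[c:5]1cccs1`

Here is a note on the amide in this compound, starting with what sits around it. The carbonyl carbon C1 carries O2 and, through C5, a thiophene ring that joins at the carbon beside its sulfur. The amide nitrogen N6 holds H6 and C7. C7 belongs to a benzimidazole and lies between N4 and the other ring nitrogen, with the benzene ring fused on the far side of the imidazole. N4 carries a chain that ends in a primary amine, and that chain hangs beside C7, on the same flank of the ring as the amide.

`NCCC[n:4]1c2ccccc2n[c:7]1[NH:6][C:1](=[O:2])[c:5]1cccs1`

The motion is a rotation about the bond from carbon to nitrogen in an N-aryl amide.

Picture C1-N6 as a hinge, with the thiophene and O2 on C1 at its near end, and H6 and the benzimidazole on N6 at its far end.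

The origin of the structures and energies is OrbMol v2 (a neural network potential).

The drawing leaves several things open. Which group faces O2 in each form? Does C1-N6 stretch during the turn, and do C1-O2 and C1-C5 respond? Does N6 keep its shape, and does C7-N6 stay put? What does the climb cost, and do the forms sit level?

Take the faces of the carbonyl first. C7 and H6 trade places: C7 is on the side of O2 in the form it leaves, H6 in the form it reaches. The torsion angle O2-C1-N6-H6 moves from about -155° in the form it leaves to 81° in the transition state and to about 0° in the form it reaches. The torsion O2-C1-N6-C7 passes from about -10° in the form it leaves to -58° at the saddle and to about -140° in the form it reaches. At the transition state C7 and H6 straddle the carbonyl plane and lean toward O2.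

Now take the bonds at the hinge. C1-N6 passes from 1.38 Å in the form it leaves to 1.46 Å at the saddle point and to 1.40 Å in the form it reaches. C1-O2 is 1.21 Å in the form it leaves, 1.20 Å at the transition state and 1.21 Å in the form it reaches. C1-C5 is 1.48 Å in the form it leaves, 1.46 Å at the saddle and 1.47 Å in the form it reaches.

At the nitrogen, the picture runs as follows. The angle sum at N6 moves from 352° through about 345° at the transition state to 349°. C7-N6 turns as well on the way. The departure from flat about C7-N6 reads about 25° at the transition state, against about 60° in the form it leaves and about 15° in the form it reaches.

OrbMol v2 was built to copy ωB97M-V with def2-TZVPD.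

The energies come from that same calculation.

Counting starts at the starting minimum, with gas-phase electronic energy.

The turn takes a climb of 12.9 kcal/mol to the saddle point.

The path was traced from one initial conformer.

The second minimum sits 4.1 kcal/mol above the first. That leaves 8.8 kcal/mol for the reverse step.

Just one of the two paths over the top was followed.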